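Notes to self on the cycloaddition of `C/[N+:5]([CH2-:6])=[CH:3]\C#N` with `COC[CH:7]=[CH2:9]`, giving `COC[C@@H:7]1[CH2:6][N:5](C)[C@@H:3](C#N)[CH2:9]1`.

The bonds that change: C3-C9 forms and C6-C7 forms. These two close a five-membered ring in the product, built from C3, N5 and C6 of the ylide and C7 and C9 of the alkene. C9-C7 is drawn double in the alkene and N5-C3 double in the ylide, and each drops to a single bond in the ring. The drawing of the ylide puts a positive formal charge on N5 and a negative one on C6, and both charges are gone in the product.

Who carries what. C3 bears the cyano group, N5 bears a methyl group, C6 is a plain methylene end. On the alkene side, C7 bears the methoxymethyl group and C9 is the unsubstituted terminus. In the product the cyano carbon C3 is joined to C9, and C6 is joined to the substituted carbon C7. The calculated transition state has the exo shape.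

Questions to carry along the path. Does the ring close in a single go, or is there a stop on the way? Where on the path does the transition state lie? How high is the barrier? Which of the two new bonds has come further at the top? What do the two carbon-carbon distances look like just past the top, and what is left to do at the product end?

Conventions, once. For the bonding numbers, the bond orders are of Wiberg's kind, in the IAO basis. For the energies, what follows is electronic energy at B3LYP-D3(BJ)/def2-SVP in the gas phase wherever nothing else is named, with each barrier counted from the complex of the two partners.

Starting with the overall profile: the path runs in one stage. As for the position of the top, the transition state lies at 42% of the stretch of the path in which the bonds change, and judged by how far the bond changes have come, the transition state is early.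

Next, the height. The path's own level yields a barrier in electronic energy above the complex of the two partners at B3LYP-D3(BJ)/def2-SVP in the gas phase that comes to 5.5 kcal/mol. A single-point check on the same geometry returns a barrier in electronic energy above the complex of the two partners at ωB97M-V/def2-TZVP//B3LYP-D3(BJ)/def2-SVP in the gas phase that comes to 6.7 kcal/mol.

Now the comparison of the two new bonds at the top: at the transition state, C6-C7 and C3-C9 are about equally far along.

Then a look just beyond the saddle point, at the two contacts between the ylide ends and the alkene carbons. The calculation finds that at 49% of the stretch of the path in which the bonds change the electronic energy at B3LYP-D3(BJ)/def2-SVP in the gas phase is 4.9 kcal/mol above the complex of the two partners, with C3-C9 at 2.39 Å (bond order 0.33), C6-C7 at 2.25 Å (0.38).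

Two markers for where each bond passes the middle of its own change, kept side by side for later reference: C3-C9 reaches half of its change at 60% of the stretch of the path in which the bonds change, and C6-C7 reaches half of its change at 56% of that stretch.

The remaining thing to look at is the product end, where the ring is drawn closed and the question is what lengths and bond orders the two new ring bonds have there and where the energy stands. In the computed path, at 99% of the stretch of the path in which the bonds change the electronic energy at B3LYP-D3(BJ)/def2-SVP in the gas phase is 36.1 kcal/mol below the complex of the two partners, with C3-C9 at 1.76 Å (bond order 0.88), C6-C7 at 1.61 Å (0.94).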